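`Cl[C:6]([CH:4]=[C:5]=[O:9])=[O:7].FC(F)(F)[C:3]#[CH:10]>>FC(F)(F)[c:3]1[c:5](=[O:9])[cH:4][c:6](Cl)[o:7][cH:10]1`

`C[C:6](=[O:7])[CH:4]=[C:5]=[O:9].FC(F)(F)[C:3]#[CH:10]>>C[c:6]1[o:7][cH:10][c:3](C(F)(F)F)[c:5](=[O:9])[cH:4]1`

Taken from left to right as drawn, the one reaction is a [4+2] cycloaddition of an alpha-oxoketene with an alkyne to a 4H-pyran-4-one and so is the other.

The chloro member has a chlorine atom on C6 where the methyl member has a methyl group, and that is the one change between the two drawings. On the left-hand side of each reaction stand two separate molecules, the alpha-oxoketene and the alkyne. In the alpha-oxoketene, C6 carries the carbonyl oxygen O7 and is joined through C4 to the ketene carbon C5, which carries O9. The alkyne has its triple bond between C3, which bears the trifluoromethyl group, and the terminal carbon C10. On the right-hand side stands one molecule with a six-membered ring. Its ring atoms, in sequence, are C3, C5, C4, C6, O7 and C10. In both members the right-hand side has two new bonds, O7-C10 and C5-C3, and no pair of atoms bonded on the left-hand side is parted. C6-C4 rises to a double bond, while O7-C6 and C4-C5 each drops to a single bond. C10-C3 is a triple bond on the left-hand side and a double bond on the right-hand side. The varied group is bonded to C6 on both sides. C6 is itself an atom whose bonds change, and it stands next to O7, one end of the new bond O7-C10.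

Neither kind of energy has structures of its own: structures and harmonic frequencies are those of B3LYP-D3(BJ)/def2-SVP; which member has the lower, that is the more negative, reaction energy is said only for differences above 1.0 kcal/mol; one definition serves both members: right-hand side less left-hand side, taken between the separate, relaxed molecules of the two sides; the reaction energies compared come from the single level B3LYP-D3(BJ)/def2-SVP, for the gas phase; in the free energies the temperature is 298.15 K and each molecule is an ideal gas at 1 atm; a product that is one molecule has less free motion than the two reactants had, and only the free energy counts that loss of entropy.

The reaction energies in electronic energy are -54.7 kcal/mol (the chloro member) and -68.6 kcal/mol (the methyl member); the two differ by 13.9 kcal/mol, with the methyl member the lower.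

In free energy, -36.0 kcal/mol is computed as the reaction energy of the chloro member, -49.2 kcal/mol as that of the methyl member; the two differ by 13.2 kcal/mol, with the methyl member the lower.

The difference, the methyl member's reaction energy less the chloro member's, is itself a reaction energy: that of a formal exchange, the methyl member's reaction run forwards and the chloro member's run backwards.

The chloro member's reaction energy shifts by +18.7 kcal/mol between electronic energy and free energy; the methyl member's shifts by +19.4 kcal/mol: the difference goes from -13.9 kcal/mol to -13.2 kcal/mol, a change of 0.7 kcal/mol.

From 229 reactions of this class 333 pairs were formed and counted: a reaction energy shifts by 18.8 kcal/mol in the median, a difference by 0.5 kcal/mol (sizes only); eight in ten differences change by 1.1 kcal/mol at most; a lower member is named in electronic energy in 217 pairs; in free energy that member stays lower in 201, gives way in none, and the call is too close in 16; that count includes this pair.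

For one more pair from the class, take the difference in free energy to be its value in electronic energy: within 1.1 kcal/mol of that value eight times out of ten; the lower member stays the lower in 201 of 217 pairs that can be ranked; one reaction energy alone shifts by 18.8 kcal/mol in the median, at least double the 0.5 kcal/mol of a difference; the counts compare one setting with the other and give no verdict on the harmonic treatment.

This pair's own difference changes by 0.7 kcal/mol between the two settings, within the rule's 1.1 kcal/mol; the ranking is the same both times: the methyl member lies lower in electronic energy and in free energy.

How often such an estimate holds was counted on some computed cases of the class; for further cases it may hold less often.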